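The hydrogen member: `[CH:8]#[N+:3][CH2-:9].COC[N:6]=[CH2:2]>>COC[N:6]1[CH2:9][N:3]=[CH:8][CH2:2]1`. The ethyl member: `CC[C:8]#[N+:3][CH2-:9].COC[N:6]=[CH2:2]>>CC[C:8]1=[N:3][CH2:9][N:6](COC)[CH2:2]1`.

The two reactions shown share their class: either one, taken from left to right as drawn, is a 1,3-dipolar cycloaddition of a nitrile ylide to an imine.

Both reactions start from the same imine: a methylene carbon, C2, double-bonded to N6, with a methoxymethyl chain on N6. Beside it on the left-hand side stands a nitrile ylide, in which C8 is triple-bonded to N3, and N3 carries a plus charge and is joined to C9, a methylene carbon with a minus charge. The right-hand side of each reaction is one neutral molecule, a five-membered ring that runs N6, C9, N3, C8, C2 and back to N6. Two bonds form: C8-C2 and C9-N6. The C2-N6 double bond drops to a single bond. The carbon-nitrogen triple bond of the ylide appears as a carbon-nitrogen double bond in the ring, and the two formal charges are gone. No bond breaks. The one group that changes sits on C8: the hydrogen member has a hydrogen there, the ethyl member an ethyl group. On both sides this group stands directly on an atom whose bonds change: on the left-hand side on the carbon of the triple bond, on the right-hand side on the ring carbon of the double bond, the carbon that also holds C2.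

Structures are not part of the comparison: reactants and products are the gas-phase ones in both media; one definition serves both members: right-hand side less left-hand side, taken between the separate, relaxed molecules of the two sides; lower means further towards the negative; at 1.0 kcal/mol or less apart, two reaction energies are too close to call; what is compared throughout is the electronic reaction energy at B3LYP-D3(BJ)/def2-SVP.

Taken in the gas phase, the reaction energy is -65.2 kcal/mol in the hydrogen member's case and -66.2 kcal/mol in the ethyl member's; neither is named as the lower, since 1.0 kcal/mol is too close to call.

In a conductor-like polarizable continuum model of acetonitrile the reaction energy of the hydrogen member is -63.7 kcal/mol and that of the ethyl member -65.0 kcal/mol, so that the ethyl member lies 1.3 kcal/mol lower.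

The difference, the ethyl member's reaction energy less the hydrogen member's, is itself a reaction energy: that of a formal exchange, the ethyl member's reaction run forwards and the hydrogen member's run backwards.

The step from the gas phase to the conductor-like model of acetonitrile changes the reaction energy of the hydrogen member by +1.5 kcal/mol and that of the ethyl member by +1.2 kcal/mol: the difference goes from -1.0 kcal/mol to -1.3 kcal/mol, a change of 0.3 kcal/mol.

The count for this class covers 41 pairs built from 41 reactions: this change of medium shifts a reaction energy by 1.6 kcal/mol and the difference within a pair by 0.4 kcal/mol, median sizes; in eight pairs out of ten the difference changes by at most 0.8 kcal/mol; a lower member can be named in the gas phase in 35 pairs: in the conductor-like model of acetonitrile the same member is lower in 35, the other in none, and the call is too close in none; the pairs counted for the class include this pair.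

On a further pair from this class, the difference in the gas phase is kept as the estimate in the conductor-like model of acetonitrile, with 0.8 kcal/mol either way covering eight cases out of ten; of the 35 ranked pairs the ranking survives in 35; a difference changes by 0.4 kcal/mol in the median, a reaction energy on its own shifts by 1.6 kcal/mol: at least twice as much; the counts compare one setting with the other and give no verdict on the continuum model.

In this pair the difference changes by 0.3 kcal/mol, within the rule's 0.8 kcal/mol; and a ranking is possible in the conductor-like model of acetonitrile (the ethyl member lower) but not in the gas phase.

How often such an estimate holds was counted on some computed cases of the class; for further cases it may hold less often.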